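`C[C:9]#[N+:7][C-:3](Br)[C:1](C)=[O:8]`

The bonds to make and break run among C9, O8, N7, C3 and C1 in the reaction as drawn: `C[C:9]#[N+:7][C-:3](Br)[C:1](C)=[O:8]>>C[c:9]1[n:7][c:3](Br)[c:1](C)[o:8]1`. The step drawn here, read from left to right, is a ring closure of a C-acyl nitrile ylide to an oxazole. C9-O8 is the one new bond. No pair of atoms bonded on the left side comes apart on the right. The left side is an open chain with two formal charges, a plus on N7 and a minus on C3. C9 carries a methyl group and is triple-bonded to N7. C3 carries the bromine and is joined to C1, a carbonyl carbon with a methyl group of its own and O8 as its oxygen. The right side is a neutral oxazole with a five-membered ring and no formal charges. C1-O8 drops to a single bond. C3-C1 rises to a double bond. C9-N7 is drawn as a double bond on this side. The two levels differ in how the energy is computed, not in the structures: the geometries are those of B3LYP-D3(BJ)/def2-SVP; electronic energies in the gas phase are used throughout; each reaction energy is taken between the reactant and the product, each at its lowest located minimum. The reaction energy of this step is -41.9 kcal/mol at B3LYP-D3(BJ)/def2-SVP, -40.1 kcal/mol at B3LYP-D3(BJ)/def2-TZVP: the reaction energy shifts by +1.8 kcal/mol. In this class, with 54 steps counted, the shift has its median at +2.3 kcal/mol; +1.6 kcal/mol to +3.0 kcal/mol holds eight of ten; among those counted, this step lies inside that span. On a further step of the class, add 2.3 kcal/mol to the value at B3LYP-D3(BJ)/def2-SVP, and the result estimates that step's reaction energy at B3LYP-D3(BJ)/def2-TZVP; 0.7 kcal/mol is the margin, that span's farthest reach from its median; that margin is on the change of level alone. Applied to this step, the rule turns -41.9 kcal/mol into -39.6 kcal/mol (plus 2.3 kcal/mol); the calculation at B3LYP-D3(BJ)/def2-TZVP has -40.1 kcal/mol; the two values lie 0.5 kcal/mol apart, inside the margin; without the median shift the two values lie 1.8 kcal/mol apart. This step's reaction energy is better taken from ωB97M-V/def2-TZVP, which on the same geometries gives -50.6 kcal/mol.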